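Which bonds have to be made and broken, between which labelled atoms, in `C[c:4]1[n:2][n:5](-c2ccoc2)[c:9](=O)[o:3]1>>C[C:4]#[N+:2][N-:5]c1ccoc1.O=[C:9]=[O:3]`, and what is each molecule on the two sides?

C4-O3 and N5-C9 are the two bonds that break, and no bond forms between atoms that were apart in the reactant.

As drawn, from left to right, this step is a loss of carbon dioxide from a 1,3,4-oxadiazol-2(3H)-one to a nitrile imine.

The reactant `C[c:4]1[n:2][n:5](-c2ccoc2)[c:9](=O)[o:3]1` is a ring of five atoms, C4, N2, N5, C9 and O3 in sequence, with O3 joined back to C4. Outside the ring, C4 bears a methyl group, N5 bears a furan ring, joined through a carbon with no bond to the furan oxygen, and C9 bears a carbonyl oxygen. None of the five ring atoms carries a hydrogen.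

One product, `C[C:4]#[N+:2][N-:5]c1ccoc1`, is an open chain of C4, N2 and N5, with the methyl group at the C4 end and the furan ring at the N5 end. It is drawn with a triple bond C4-N2 and a single bond N2-N5, a formal positive charge on N2 and a formal negative charge on N5. The other product, `O=[C:9]=[O:3]`, is carbon dioxide, in which C9 has double bonds to O3 and to the former carbonyl oxygen.

All energies are electronic energies in the gas phase; one set of geometries, optimised at B3LYP-D3(BJ)/def2-SVP, serves both levels; each reaction energy is taken between the separate, relaxed molecules of the two sides. From M06-2X/def2-TZVP to ωB97M-V/def2-TZVP this step's reaction energy goes from 48.5 kcal/mol to 51.0 kcal/mol: the reaction energy shifts by +2.5 kcal/mol. Over 111 counted steps of this class, the same change of level shifts the reaction energy by +2.5 kcal/mol in the median, by +1.6 kcal/mol to +3.8 kcal/mol in eight of ten; this step, one of those counted, lies inside that span. For a further step of this class, its reaction energy at M06-2X/def2-TZVP plus 2.5 kcal/mol stands for the one at ωB97M-V/def2-TZVP, allowing 1.3 kcal/mol (how far that span reaches from its median); the margin tells how well the one level can stand in for the other in this class, not how accurate either is. On this step 48.5 kcal/mol plus 2.5 kcal/mol gives 51.0 kcal/mol, which is the value computed at ωB97M-V/def2-TZVP to the tenth.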